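Here is the step on the board, and we follow the forecaster through it before we look at any number: `Br/[CH:5]=[CH:9]/[CH:6]=[CH2:8].O=C[C:4](Cl)=[CH2:2]>>O=C[C@@:4]1(Cl)[C@H:5](Br)[CH:9]=[CH:6][CH2:8][CH2:2]1`. The forecaster reasoned that the aldehyde group on C4 would pull electron density out of the C2-C4 double bond. It reasoned that C2, the unsubstituted end, would become the most electron-poor carbon. The forecaster assumed that the chlorine on C4 would add a little further withdrawal. The forecaster concluded that this strong activation would keep the barrier in check. Turning to the four-carbon chain, the forecaster reasoned that C8 would carry the largest share of the frontier density. The forecaster expected C8-C2 to join two unsubstituted carbons with the best orbital match, and it expected that bond to be well advanced at the transition state. The forecaster reasoned that C5-C4 would join a bromine-bearing carbon to a carbon becoming quaternary. It expected that bond to lag and to stay long. The forecaster concluded that one long bond and one partly formed bond would put the transition state early on the path.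

Now we read the drawing itself. C8-C2 and C5-C4 are the two bonds that form, and the product carries a ring of six carbons. C6-C9 rises to a double bond, while C8-C6, C9-C5 and C2-C4 each drop to a single bond. The step drawn here, read from left to right, is a Diels-Alder reaction. Partner A is `[CH2:8]=[CH:6]/[CH:9]=[CH:5]/Br`, which bears C5, C6, C8 and C9, and partner B is `[CH2:2]=[C:4](Cl)C=O`, which bears C2 and C4. The path runs in one stage.

We go to the saddle point and take the lengths one bond at a time, beginning with the two unsubstituted ends. The optimised saddle point, which carries a single imaginary frequency of 490i cm-1, has C8-C2 at 1.99 Å at the transition state. The forecast of 2.06 Å for C8-C2 is 0.07 Å longer than the calculated value and counts as a hit. Now we walk across the ring to the substituted ends, where bromine sits on C5 and chlorine and the formyl group sit on C4. Here the structure has C5-C4 at 2.75 Å. The forecast of 2.60 Å for C5-C4 is 0.15 Å shorter than the calculated value and counts as a hit. The path closes on C8-C2 at 1.53 Å at the product end of the path and C5-C4 at 1.54 Å.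

Next we want each forming bond placed between its start and its finish, and we fix the measure at once: charges are IAO charges and bond orders are Wiberg bond orders in the IAO basis, at B3LYP-D3(BJ)/def2-SVP. At the saddle point we write down a C8-C2 bond order of 0.50 at the transition state and a C5-C4 bond order of 0.16. C8-C2 stands at 49% of its change in bond order, and C5-C4 stands at 16% of its change in bond order. On average the two forming bonds stand at 33% of their change in bond order. The blind forecast that the transition state would be early holds: this is an early transition state. The remaining bonds of the frame go on the board as well, with a C6-C9 bond order of 1.33 at the transition state, a C8-C6 bond order of 1.42 and a C9-C5 bond order of 1.58. The dienophile's own bond shows a C2-C4 bond order of 1.40.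

What about charge between the partners? Partner A has given up 0.14 e of charge at the transition state, and partner B has taken up 0.14 e of charge at the transition state. And the frontier orbitals of the separated partners? The gap from the HOMO of partner B to the LUMO of partner A at B3LYP-D3(BJ)/def2-SVP, 6.3 eV, is larger than the gap from the HOMO of partner A to the LUMO of partner B at B3LYP-D3(BJ)/def2-SVP, 4.1 eV.

Now we come to energies. Here the level is ωB97M-V/def2-TZVP//B3LYP-D3(BJ)/def2-SVP in the gas phase, energies are told in electronic energy and a barrier is measured from the separated molecules, save where something else is named. This step's numbers are for its exo transition state, which lies above the endo one. Over the whole step we have a reaction energy that comes to -47.2 kcal/mol in electronic energy between the separate, relaxed molecules of the two sides at ωB97M-V/def2-TZVP//B3LYP-D3(BJ)/def2-SVP in the gas phase. Next we split the saddle point into the cost of distorting each partner and the interaction between them. The electronic distortion energy of partner A at B3LYP-D3(BJ)/def2-SVP in the gas phase, 15.7 kcal/mol, is larger than that of partner B, 10.1 kcal/mol. The 15.7 kcal/mol of electronic energy to distort partner A, the 10.1 kcal/mol of electronic energy to distort partner B and the electronic interaction energy of -17.9 kcal/mol between them add up to the barrier of 7.9 kcal/mol in electronic energy above the separated molecules at B3LYP-D3(BJ)/def2-SVP in the gas phase. One question still stands on the board: how high is the barrier from one method to the next? One set of structures, the saddle point and the minima on both sides as optimised at B3LYP-D3(BJ)/def2-SVP, gives a barrier in electronic energy above the separated molecules in the gas phase of 7.9 kcal/mol at B3LYP-D3(BJ)/def2-SVP, 18.4 kcal/mol at B3LYP/6-31G(d), 7.8 kcal/mol at B3LYP-D3(BJ)/6-31G(d), 16.2 kcal/mol at ωB97X-D/def2-TZVP and 16.1 kcal/mol at ωB97M-V/def2-TZVP. The blind forecast of 16.0 kcal/mol for the barrier in electronic energy above the separated molecules at ωB97M-V/def2-TZVP//B3LYP-D3(BJ)/def2-SVP in the gas phase lies 0.1 kcal/mol under the calculated value and counts as a hit.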